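`Br/[C:1](=[CH:5]\CCC[CH:3]=[CH2:8])[CH:4]=[CH2:7]`

A bromine atom sits on C1, an inner carbon flanked by C4 and C5. C1 is double-bonded to C5 and singly bonded to C4, and C4 is double-bonded to the methylene end C7. C5 carries a three-carbon tether that ends at C3, and C3 is double-bonded to the methylene end C8. The reaction as drawn is `Br/[C:1](=[CH:5]\CCC[CH:3]=[CH2:8])[CH:4]=[CH2:7]>>Br[C:1]1=[CH:4][CH2:7][CH2:8][C@H:3]2CCC[C@H:5]21`. As drawn, from left to right, this step is an intramolecular Diels-Alder reaction. The new bonds C5-C3 and C7-C8 form. C1-C4 rises to a double bond, while C5-C1, C4-C7 and C3-C8 drop to single bonds. The drawn product has a six-membered ring of C1, C4, C7, C8, C3 and C5, with the bromine still on C1, and the tether closes a five-membered ring through C3 and C5.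

From the structures one would expect a single transition state and a path in one stage. The forecaster reasoned that the short tether would hold C5 and C3 close together, and that the C5-C3 contact would therefore be reached first. The bond C7-C8 between the two free ends should close later. The forecaster argued that two pi bonds giving way to two sigma bonds should make the step strongly exothermic, so the transition state should sit early. The forecaster assumed that the bromine would neither activate nor strongly deactivate, and that the barrier would be that of an unactivated ring closure.

What follows is electronic energy at B3LYP-D3(BJ)/def2-SVP in the gas phase, with each barrier counted from the minimum at the reactant end of the path, wherever nothing else is named. By bond order is meant the Wiberg bond order in the IAO basis. Attention goes to C5-C3 and C7-C8: the point at 2% of the stretch of the path in which the bonds change has an electronic energy at B3LYP-D3(BJ)/def2-SVP in the gas phase of 9.7 kcal/mol above the minimum at the reactant end of the path, with 2.69 Å for C5-C3 (bond order 0.05), 2.69 Å for C7-C8 (0.06).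

Where does the transition state lie? The transition state comes at 45% of the stretch of the path in which the bonds change. The blind forecast that the transition state would be early holds: early or late is judged here by the bond orders: on average the two forming bonds have come 36% of their way at the transition state (early under 40%, late over 60%), which makes it early; the place on the way, in per cent of the stretch, is a second measure.

How high is that saddle point? The calculation gives a barrier of 25.2 kcal/mol in electronic energy above the minimum at the reactant end of the path at ωB97M-V/def2-TZVP//B3LYP-D3(BJ)/def2-SVP in the gas phase. The path itself has a barrier of 20.2 kcal/mol in electronic energy above the minimum at the reactant end of the path at B3LYP-D3(BJ)/def2-SVP in the gas phase. The blind forecast of 26.0 kcal/mol for the barrier in electronic energy above the minimum at the reactant end of the path at B3LYP-D3(BJ)/def2-SVP in the gas phase came out 5.8 kcal/mol too high.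

Now the two forming bonds. C5-C3 reaches half of its change at 56% of the stretch of the path in which the bonds change, and C7-C8 reaches half of its change at 51% of that stretch. On the sequence: the blind forecast that C5-C3 would change before C7-C8 along the path stays open: the calculation does not settle it. The forecast that the path would run in one stage holds: along the path the bonds change in one stage.

Back at C5-C3 and C7-C8, the point at 96% of the stretch of the path in which the bonds change has an electronic energy at B3LYP-D3(BJ)/def2-SVP in the gas phase of 19.5 kcal/mol below the minimum at the reactant end of the path, with 1.77 Å for C5-C3 (bond order 0.88), 1.62 Å for C7-C8 (0.96). At 96% of that stretch the path is not yet at its end: the energy there lies 19.4 kcal/mol above the minimum at the product end of the path. The step as a whole has a -38.9 kcal/mol reaction energy in electronic energy between the minima at the two ends of the path at B3LYP-D3(BJ)/def2-SVP in the gas phase.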